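Four bonds are at issue in `CC(C)(C)C[NH2:8].C=[CH:6][CH:5]=O>>CC(C)(C)C[NH:8][CH:5]=O.C=[CH2:6]`: H8-C6 and N8-C5 have to be made, N8-H8 and C5-C6 have to be broken. A carbon-hydrogen bond forms, a carbon-nitrogen bond forms, a carbon-carbon bond breaks and a hydrogen-nitrogen bond breaks: this pattern the step shares with the other members of its class, steps that start from two molecules, all from a public data set, all recomputed alike. The class takes in which changing bonds share an atom and leaves out all else in a structure; in size the members go up to 10 non-hydrogen atoms.

The amine partner, `CC(C)(C)C[NH2:8]`, is neopentylamine, a primary amine. Its nitrogen, N8, carries two hydrogens, H8 among them, and a methylene group, and that methylene is attached to a quaternary carbon with three methyl groups. The other partner, `C=[CH:6][CH:5]=O`, is acrolein, an aldehyde with a vinyl group on its carbonyl carbon. C5 is that carbonyl carbon: it bears a doubly bonded oxygen and one hydrogen, and its third neighbour is C6. C6 carries one hydrogen and is joined by a double bond to a terminal methylene carbon that has no label. The C5-C6 bond is therefore the single bond between the carbonyl group and the carbon-carbon double bond. Each of the two new bonds runs from one molecule to the other: N8 of the amine pairs with C5 of the aldehyde, and H8 of the amine pairs with C6 of the aldehyde. At the saddle point N8, H8, C6 and C5 form a ring of four atoms. In the product `CC(C)(C)C[NH:8][CH:5]=O`, a formamide, C5 bears N8 where C6 stood, and N8 bears one hydrogen. In the product `C=[CH2:6]`, ethene, C6 bears the former H8 where C5 stood.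

The geometries come from B3LYP-D3(BJ)/def2-SVP; the barriers, electronic energies in the gas phase, count from the separated molecules. Between B3LYP-D3(BJ)/def2-SVP and ωB97M-V/def2-TZVP this step's barrier moves by +6.8 kcal/mol: from 56.1 kcal/mol to 62.9 kcal/mol. That move has a median of +7.3 kcal/mol in its class (90 steps computed alike) and runs from +3.6 kcal/mol to +8.7 kcal/mol in eight of ten: this step lies inside that span. For a next step computed alike expect the barrier at ωB97M-V/def2-TZVP within 3.7 kcal/mol of its barrier at B3LYP-D3(BJ)/def2-SVP plus the class's median: eight of ten or more of the counted steps lay inside. If nothing is added, this step's barrier at B3LYP-D3(BJ)/def2-SVP is 6.8 kcal/mol off the one at ωB97M-V/def2-TZVP; the sum with the median, 63.4 kcal/mol, is 0.5 kcal/mol off, within the allowance. This step belongs to the 90 steps counted.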